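Let us start with what is drawn, `c1cc(/[CH:9]=[CH:2]/[CH2:5][O:3][CH:7]=[CH2:4])ccn1`. A pyridyl ring hangs on C9, and C9 is doubly bonded to C2. C2 carries the methylene C5, which is bonded to the ether oxygen O3. On the other side of O3 sits a plain vinyl group, C7 and C4, with only hydrogens on it. To reach `c1cc([C@@H:9]([CH2:4][CH:7]=[O:3])[CH:2]=[CH2:5])ccn1`, the C4-C9 bond forms and the O3-C5 bond breaks. C7-O3 rises to a double bond and so does C5-C2. C4-C7 drops to a single bond, and C2-C9 does likewise. At the saddle point the reacting atoms form a ring of six atoms, in the chair shape.

How high is the climb? The forecaster reasoned that C9 would give up its conjugation between ring and alkene on the way up, and that this should cost energy. It thought the ring could in turn steady whatever partial character develops at C9, and that the ring nitrogen might polarise that terminus. The forecaster concluded that the barrier should lie somewhat under that of the unsubstituted parent ether. For the reaction energy, the forecaster argued that trading the ether linkage and an alkene for a carbon-carbon single bond and a carbonyl group should pay well, and that the lost conjugation in the product would trim the payoff.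

Now we need a convention: energies are given in electronic energy at ωB97M-V/def2-TZVP//B3LYP-D3(BJ)/def2-SVP in the gas phase, unless something else is named, and a barrier is counted from the reactant at its lowest located minimum. With that fixed, the calculation gives a barrier in electronic energy above the reactant at its lowest located minimum at ωB97M-V/def2-TZVP//B3LYP-D3(BJ)/def2-SVP in the gas phase that comes to 33.9 kcal/mol. On the height of the climb, the blind forecast of 27.5 kcal/mol for the barrier in electronic energy above the reactant at its lowest located minimum at ωB97M-V/def2-TZVP//B3LYP-D3(BJ)/def2-SVP in the gas phase was 6.4 kcal/mol too low. The blind forecast of -14.0 kcal/mol for the reaction energy in electronic energy between the separate, relaxed molecules of the two sides at ωB97M-V/def2-TZVP//B3LYP-D3(BJ)/def2-SVP in the gas phase was 0.2 kcal/mol too high, which counts as a hit.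

The starting point comes next. Counting from the other zero, we find a barrier in electronic energy above the minimum at the reactant end of the path at ωB97M-V/def2-TZVP//B3LYP-D3(BJ)/def2-SVP in the gas phase that comes to 31.9 kcal/mol.

Then we keep the geometries and change the level: the barrier in electronic energy above the reactant at its lowest located minimum in the gas phase, always with the saddle point and the minima on both sides as optimised at B3LYP-D3(BJ)/def2-SVP, comes to 28.8 kcal/mol at B3LYP-D3(BJ)/def2-SVP, 26.7 kcal/mol at B3LYP-D3(BJ)/def2-TZVP, 32.1 kcal/mol at PBE0-D3(BJ)/def2-SVP, 34.2 kcal/mol at ωB97X-D/def2-TZVP and 33.9 kcal/mol at ωB97M-V/def2-TZVP. Against the geometry's own level, set against B3LYP-D3(BJ)/def2-SVP, B3LYP-D3(BJ)/def2-TZVP//B3LYP-D3(BJ)/def2-SVP lowers the barrier, counted from the reactant at its lowest located minimum, by 2.1 kcal/mol, both in electronic energy in the gas phase. For the next functional, set against B3LYP-D3(BJ)/def2-SVP, PBE0-D3(BJ)/def2-SVP//B3LYP-D3(BJ)/def2-SVP raises the barrier, counted from the reactant at its lowest located minimum, by 3.3 kcal/mol, both in electronic energy in the gas phase. Set against B3LYP-D3(BJ)/def2-SVP, ωB97X-D/def2-TZVP//B3LYP-D3(BJ)/def2-SVP raises the barrier, counted from the reactant at its lowest located minimum, by 5.4 kcal/mol, both in electronic energy in the gas phase.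

The media close the round. For acetonitrile, going from the gas phase to a conductor-like polarizable continuum model of acetonitrile at B3LYP-D3(BJ)/def2-SVP, in electronic energy, lowers the barrier, counted from the reactant at its lowest located minimum, by 1.3 kcal/mol, and going from the gas phase to the SMD (solvation model based on density) continuum model of acetonitrile at B3LYP-D3(BJ)/def2-SVP, in electronic energy, moves the barrier, counted from the reactant at its lowest located minimum, by 0.8 kcal/mol, which counts as about the same. For toluene, going from the gas phase to a conductor-like polarizable continuum model of toluene at B3LYP-D3(BJ)/def2-SVP, in electronic energy, moves the barrier, counted from the reactant at its lowest located minimum, by 0.7 kcal/mol, which counts as about the same, and going from the gas phase to the SMD (solvation model based on density) continuum model of toluene at B3LYP-D3(BJ)/def2-SVP, in electronic energy, moves the barrier, counted from the reactant at its lowest located minimum, by 0.4 kcal/mol, which counts as about the same.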